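`N#CC[N:3]=[N+:9]=[N-:1].c1cncc([C:4]#[CH:6])c1`

A cyanomethyl group sits on N3 of the azide `N#CC[N:3]=[N+:9]=[N-:1]`, a chain of three nitrogens in which N9 is the central atom, with a formal positive charge, and N1 is the terminal atom, with a formal negative charge. The alkyne `c1cncc([C:4]#[CH:6])c1` is a terminal one: C6 carries a hydrogen, and C4 carries a pyridine ring, attached through the ring carbon meta to the ring nitrogen. The single molecule on the product side is the triazole `N#CC[n:3]1[n:9][n:1][c:4](-c2cccnc2)[cH:6]1`. The step drawn here, read from left to right, is a 1,3-dipolar cycloaddition of an azide to an alkyne.

Two bonds are new on the product side, N3-C6 and N1-C4, and each joins an end of the nitrogen chain to an end of the alkyne. No bond breaks in the drawing. The atoms N3, N9, N1, C4 and C6 make up a five-membered ring with three adjacent nitrogens and two adjacent carbons. The cyanomethyl group stands on ring atom N3 and the pyridine ring on ring atom C4, with C6 the ring atom between them. The product is drawn with no formal charge. The drawn double bond N9-N1 and the drawn triple bond C6-C4 of the reactants stand as bonds of the ring in the product.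

A reaction energy here is the product side's energy less the reactant side's, taken between the separate, relaxed molecules of the two sides; in this class two molecules become one; the level is B3LYP-D3(BJ)/def2-SVP in the gas phase, for geometries and harmonic frequencies too. This step's reaction energy is -74.8 kcal/mol in electronic energy and -70.1 kcal/mol with zero-point energy: a correction of +4.7 kcal/mol. The correction is a change in zero-point energy, the energy that every vibration keeps even at absolute zero: where two molecules join, part of their translation and rotation turns into new vibrations, which add to the product side's zero-point energy. Taking every class together, over 22,029 computed steps in which two molecules become one, none larger than 28 non-hydrogen atoms, the corrections have their median at +4.5 kcal/mol; +3.4 kcal/mol to +5.6 kcal/mol holds four in five; for a similar step of a class not counted here: add 4.5 kcal/mol to its electronic reaction energy; margin 1.1 kcal/mol. That margin comes from the classes counted, most of them cycloadditions, and holds less often outside them. Narrowed to this class (427 counted steps) the median correction is +4.9 kcal/mol and four in five fall between +4.3 kcal/mol and +5.3 kcal/mol; the step told here stands inside that range. The class's rule gives a further step's reaction energy with zero-point energy as its electronic reaction energy plus 4.9 kcal/mol, give or take 0.6 kcal/mol, as far as that range reaches from the median; both margins are on the correction between the two kinds of energy, neither on the level's own error. On this step, by the count of molecules alone, -74.8 kcal/mol plus 4.5 kcal/mol gives -70.3 kcal/mol, 0.2 kcal/mol from the computed -70.1 kcal/mol: inside the count's margin of 1.1 kcal/mol. By the class's median, -74.8 kcal/mol plus 4.9 kcal/mol, the estimate for this step is -69.9 kcal/mol: a gap of 0.2 kcal/mol to the computed -70.1 kcal/mol, inside the class's margin of 0.6 kcal/mol; of the two rules neither lands nearer.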